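`[CH:6]#[N+:3][NH-:9].COC(OC)[C:1]#[CH:2]`

Two bonds have to be made, C6-C2 and N9-C1, and here they are in the reaction as drawn: `[CH:6]#[N+:3][NH-:9].COC(OC)[C:1]#[CH:2]>>COC(OC)[c:1]1[nH:9][n:3][cH:6][cH:2]1`.

The step drawn here, read from left to right, is a 1,3-dipolar cycloaddition of a nitrile imine to an alkyne.

Two small molecules stand on the left of the arrow. In `[CH:6]#[N+:3][NH-:9]` the chain runs from C6, a carbon with one hydrogen, through N3 to N9. C6 is tied to N3 by a triple bond, N3 carries the formal positive charge, and N9 carries the formal negative charge and one hydrogen. In `COC(OC)[C:1]#[CH:2]` the triple bond is C2-C1. C2 is the end carbon with its hydrogen, and C1 holds the carbon with the two methoxy groups. Those groups take no part in the change as drawn, and they are still there in `COC(OC)[c:1]1[nH:9][n:3][cH:6][cH:2]1`.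

Read the labels across the arrow and the pairing is plain: the end carbon C6 joins the end carbon C2, and N9 joins C1, the carbon with the substituent. C6, N3 and N9 supply three ring atoms, and C1 and C2 supply two. The product is a five-membered ring with two nitrogens next to each other. Going round it one meets C1, N9, N3, C6 and C2, and the hydrogen stays on N9. Neither C6-N3 nor C2-C1 is drawn as a triple bond there.

What I want from the calculation is the place of the top of the climb and its height, and numbers need a convention. The setting, unless another is named: electronic energy, B3LYP-D3(BJ)/def2-SVP, the gas phase, with a barrier measured from the complex of the two partners. Bond orders are Wiberg bond orders in the IAO basis.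

For the pairs C6 with C2 and N9 with C1, once 1% of the stretch of the path in which the bonds change lies behind, the electronic energy at B3LYP-D3(BJ)/def2-SVP in the gas phase has come to 8.2 kcal/mol above the complex of the two partners; C6-C2 measures 2.66 Å (bond order 0.08), N9-C1 measures 2.58 Å (0.07).

Where does the transition state lie? The transition state lies at 22% of the stretch of the path in which the bonds change. Early or late is judged here by the bond orders: on average the two forming bonds have come 16% of their way at the transition state (early under 40%, late over 60%), which makes it early; the place on the way, in per cent of the stretch, is a second measure. Along the path the bonds change in one stage.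

How high is the barrier? The calculation gives a barrier that comes to 11.3 kcal/mol in electronic energy above the complex of the two partners at B3LYP-D3(BJ)/def2-SVP in the gas phase. Right beside it stands a barrier that comes to 11.6 kcal/mol in electronic energy above the complex of the two partners at ωB97M-V/def2-TZVP//B3LYP-D3(BJ)/def2-SVP in the gas phase.

What do C6-C2 and N9-C1 look like on the far side of the transition state? Once 74% of the stretch of the path in which the bonds change lies behind, the electronic energy at B3LYP-D3(BJ)/def2-SVP in the gas phase has come to 46.7 kcal/mol below the complex of the two partners; C6-C2 measures 1.68 Å (bond order 1.01), N9-C1 measures 1.80 Å (0.87).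

The path goes on beyond the point at 74% of that stretch: the energy there is still 59.7 kcal/mol above the minimum at the product end of the path. For the step as drawn, the calculation finds a reaction energy that comes to -106.4 kcal/mol in electronic energy between the minima at the two ends of the path at B3LYP-D3(BJ)/def2-SVP in the gas phase.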